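Bonds to make, labels as in `[CH:6]#[N+:1][S-:8].c1ccc([C:7](c2ncco2)=[O:9])cc1>>c1ccc([C@@:7]2(c3ncco3)[CH:6]=[N:1][S:8][O:9]2)cc1`: C6-C7 and S8-O9, both new links between the two molecules. The step drawn here, read from left to right, is a 1,3-dipolar cycloaddition of a nitrile sulfide to a carbonyl group. This way round is one of two ways in which these two partners could add; calculation alone does not settle which way such partners take in an experiment. The nitrile sulfide is a three-atom chain: C6 carries a single hydrogen and a triple bond to N1, N1 carries the positive formal charge, and S8, at the other end, carries the negative one. The other partner is a ketone. Its carbonyl carbon C7 bears a phenyl ring and an oxazole ring, the latter attached through the ring carbon that stands between nitrogen and oxygen, and O9 is the carbonyl oxygen, double-bonded to C7. C6-C7 joins the carbon end of the chain to the carbonyl carbon, and S8-O9 joins the sulfur end to the carbonyl oxygen. C7-O9 drops to a single bond. C6-N1 is drawn triple on the left and double on the right. The product is drawn with no formal charges. Its new ring has five members, running C7, C6, N1, S8, O9. C7 there carries four different neighbours, the phenyl ring, the oxazole ring, C6 and O9, and the drawing gives it one definite configuration. The structures are the gas-phase ones throughout, and a solvent model is laid on them in single-point calculations; one level serves throughout, B3LYP-D3(BJ)/def2-SVP, and the energies are electronic; a barrier is counted from the separated molecules. For this step the calculation gives a barrier of 13.9 kcal/mol in the gas phase and of 16.2 kcal/mol in a conductor-like polarizable continuum model of toluene; that makes a shift of +2.3 kcal/mol. Taking the 52 counted steps of the class together, eight of ten shifts lie from +1.2 kcal/mol to +2.7 kcal/mol, around a median of +1.9 kcal/mol; this step, itself not counted, lies within that span; the remark given above for this step is of the kind for which most steps were kept out of such counts. With a further step of the class in view, add 1.9 kcal/mol to its barrier in the gas phase to estimate the one in the conductor-like model of toluene, plus or minus 0.8 kcal/mol, the span's greatest distance from the median; that margin is on the change of medium alone. Worked through for this step, 13.9 kcal/mol plus 1.9 kcal/mol equals 15.8 kcal/mol, and the calculation in the conductor-like model of toluene has 16.2 kcal/mol, so that 0.4 kcal/mol lies between the two, inside the margin; the barrier in the gas phase, left as it is, lies 2.3 kcal/mol from the value computed in the conductor-like model of toluene.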